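`CC(C)[C@H]1[C@H](C)[C@@:3]2(C)[N:4]=[CH:6][C@@H:8]1[N:2]=[N:7]2>>CC(C)[C@H]1[C@H](C)[C:3](C)=[N:4][CH:6]=[CH:8]1.[N:2]#[N:7]`

`C[C@H]1[C@H](C=O)[C@@H:8]2[CH:6]=[N:4][C@@:3]1(C)[N:7]=[N:2]2>>C[C@H]1[C@H](C=O)[CH:8]=[CH:6][N:4]=[C:3]1C.[N:2]#[N:7]`

One class holds both reactions shown: taken from left to right as drawn, either one is a retro-Diels-Alder loss of dinitrogen from the bridged adduct of an azine and an alkene or allene.

Single change between the two: the isopropyl member has an isopropyl group where the formyl member has a formyl group. The bond changes are the same in both, so one account covers them. Left-hand side of each: one bridged molecule with C3 and C8 as bridgeheads, tied by three bridges of two atoms each: N4 and C6, N7 and N2, and two saturated ring carbons. Right-hand side of each: two molecules. One is dinitrogen, made up of N2 and N7. The other is a six-membered ring with one nitrogen in it. Gone on the right: C3-N7 and N2-C8 both break. Four bonds keep their atoms and change order as drawn: C3-N4 rises to a double bond, C8-C6 rises to a double bond, N7-N2 rises to a triple bond, and C6-N4 drops to a single bond. Where the changed group sits: on the saturated ring carbon bonded to C8, on both sides of each reaction. So it stands next to an atom whose bonds change, on a carbon whose own ring bonds stay as drawn.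

Only the kind of energy changes; level and medium stay B3LYP-D3(BJ)/def2-SVP and the gas phase; either member's reaction energy is a difference between the separate, relaxed molecules of the two sides: right-hand side less left-hand side; a difference of 1.0 kcal/mol or less is too close to call; above that, the lower reaction energy is the more negative or less positive one; structures are not part of the comparison: reactants and products are those of B3LYP-D3(BJ)/def2-SVP, and so are the harmonic frequencies; each free energy is that of ideal gases at 1 atm and 298.15 K; both reactions split one molecule into two; the entropy gained with the new free motion enters only the free energy, with a minus sign.

In electronic energy, -31.8 kcal/mol is computed as the reaction energy of the isopropyl member, -33.2 kcal/mol as that of the formyl member; the difference comes to 1.4 kcal/mol, and the lower value belongs to the formyl member.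

The isopropyl member's reaction energy in free energy amounts to -46.9 kcal/mol, the formyl member's to -48.3 kcal/mol, so that the formyl member lies 1.4 kcal/mol lower.

Subtracting the isopropyl member's reaction energy from the formyl member's gives the energy of a formal exchange: the formyl member's reaction forwards, the isopropyl member's backwards.

The step from electronic energy to free energy changes the reaction energy of the isopropyl member by -15.1 kcal/mol and that of the formyl member by -15.1 kcal/mol; the difference is -1.4 kcal/mol both times: unchanged to the tenth.

For 416 counted pairs from 385 reactions of the class, the median shift of a reaction energy is 15.3 kcal/mol in size, the median change of a difference 0.2 kcal/mol; eight in ten differences change by 0.4 kcal/mol or less; ranking is possible in electronic energy for 191 pairs: in free energy the ranking comes out the same in 174, opposite in none, too close to call in 17; the pairs counted for the class include this pair.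

In the case of one more pair from this class, the difference in electronic energy is kept as the estimate in free energy, with 0.4 kcal/mol either way covering eight cases out of ten; of the 191 ranked pairs the ranking survives in 174; for a single reaction energy the median shift is 15.3 kcal/mol: at least twice a difference's 0.2 kcal/mol; the accuracy of the harmonic treatment is not what these counts test.

In this pair the difference is the same to the tenth at both settings, within the rule's 0.4 kcal/mol; the formyl member stays the lower member, in electronic energy and in free energy.

How often such an estimate holds was counted on some computed cases of the class; for further cases it may hold less often.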